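`[Cu:3]<-1([B:5]2OC(C)(C(O2)(C)C)C)(<-[CH:4](=[CH2:2]1)COc1ccc(cc1)NC(=O)C1CC1)<-[C:1]1N(c2c(cccc2C)C)C=CN1c1c(cccc1C)C`

Our organic partner is a terminal alkene, C4-C2, held side-on by Cu3, and C4 carries an aryloxymethyl arm that ends in a cyclopropyl amide: `[Cu:3]<-1([B:5]2OC(C)(C(O2)(C)C)C)(<-[CH:4](=[CH2:2]1)COc1ccc(cc1)NC(=O)C1CC1)<-[C:1]1N(c2c(cccc2C)C)C=CN1c1c(cccc1C)C>>[Cu:3](<-[C:1]1N(C=CN1c1c(cccc1C)C)c1c(C)cccc1C)[C@H:4]([CH2:2][B:5]1OC(C(O1)(C)C)(C)C)COc1ccc(cc1)NC(C1CC1)=O`. Arrows mark atoms through which ligands lend electrons to the metal, and arrows from neighbouring carbons stand together for one side-on hold. In the starting complex Cu3 carries a dixylyl imidazolylidene carbene. C1 is its carbene carbon, flanked by both ring nitrogens, and Cu3 also carries B5, the boron of a pinacol boryl group. The step is the shift of a boryl group from copper to the end carbon of a bound alkene. As the drawing has it, C2-B5 forms, and Cu3-B5 and Cu3-C2 break. This is a single step of the cycle, from a complex taken as already formed. The drawing set the direction of addition, the calculation did not choose it, and the direction that puts Cu3 on C2 is not covered here. No other reactive group of the molecule was tried. The energies and coordinates were taken from OrbMol v2, which is a neural network potential; OrbMol v2 imitates ωB97M-V/def2-TZVPD, and a small network taught at that level on like steps corrected both geometries and energies. The complex was taken as a singlet at all three points.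

The forecaster had the drawing, the kind of step, the method and a note on the starting form, and no number. The forecaster reasoned that the carbene, a strong donor, pushed electron density onto copper and made the boryl group more nucleophilic, while its ortho methyls left the triangular plane at the metal open enough to add little penalty. It judged that the empty-ish p orbital on boron, weakened by the ring oxygens, could still accept density from the bound alkene, and it pictured a four-centre migration in which B5 slid onto C2 while C4 kept copper. It expected this regiochemistry because boron went to the unhindered end and copper stayed next to the electron-withdrawing oxygen-bearing carbon, which stabilised the alkyl-copper bond. The forecaster noted that the start was already a bound alkene complex, with no association cost to pay, and it reasoned from comparable four-centre migrations that an unactivated terminal alkene, only a modest acceptor, still allowed a low barrier. It judged the step strongly downhill, as a weak side-on hold and a copper-boron bond gave way to strong carbon-boron and copper-carbon sigma bonds and copper returned to linear geometry. It expected an early saddle, yet it reasoned that boron already had to lean toward C2, leaving Cu3-B5 stretched only a little beyond its starting length.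

Now we put the computed path on the board, energies first. Numbers mean gas-phase electronic energy, measured from the first minimum. We find a barrier that comes to 9.7 kcal/mol. The path started from one starting conformer. The guess of 9.0 kcal/mol for the barrier turned out 0.7 kcal/mol too low. The end lies 24.2 kcal/mol below the start, and for the end minus the start the forecast came to -25.0 kcal/mol, 0.8 kcal/mol too low.

Next we read the bonds at the metal. Cu3-B5 moves from 2.04 Å in the starting form to 2.07 Å at the top of the barrier; for Cu3-B5 in the transition structure the forecast came to 2.15 Å, 0.08 Å too long. Cu3-C2 is 2.01 Å in the starting form, 2.00 Å at the top of the barrier and 2.91 Å in the final form. Cu3-C4 is 2.07 Å in the starting form, 2.00 Å at the top of the barrier and 1.96 Å in the final form. At the top of the barrier Cu3-C1 reads 1.89 Å; it is 1.96 Å in the starting form and 1.93 Å in the final form. Then we turn to the organic partner. C4-C2 is 1.39 Å in the starting form, 1.49 Å at the top of the barrier and 1.55 Å in the final form. And the new bond? C2-B5 is 1.56 Å in the final form. The saddle-point length of C2-B5 is left out, as the method fixes it less well.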